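Student: The same diene and the same anhydride can meet in an endo or an exo way; which of the two transition states has the lower barrier, and by how much?

Start with what the drawings tell you. The diene is `FC(F)(F)[C:2]([CH:3]=[CH2:4])=[CH2:1]`. Its four reacting carbons run C1, C2, C3, C4, and the trifluoromethyl group sits on C2, an inner position. C1 is a methylene end next to that substituted carbon, and C4 is the methylene end on the other side, next to C3, which carries only a hydrogen. The partner is `O=C1OC(=O)[CH:8]=[CH:7]1`, a ring of five atoms in which C7 and C8 share a double bond and each of them is joined to a carbonyl carbon; a ring oxygen links the two carbonyl groups.

Now the bonds. C4-C7 forms and C1-C8 forms, so a new carbocycle closes. As drawn, C3-C2 rises to a double bond. C4-C3 drops to a single bond, C2-C1 drops to a single bond, and C7-C8 drops to a single bond. At the transition state the reacting atoms form a ring of six atoms. Both paths share this whole list of bonds, and they are told apart only by their names, exo and endo. The exo path gives `O=C1OC(=O)[C@@H]2CC(C(F)(F)F)=CC[C@H]12` and the endo path gives `O=C1OC(=O)[C@@H]2CC=C(C(F)(F)F)C[C@H]12`. These are mirror images, and the hand drawn is arbitrary: each path gives both enantiomers.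

What would one say from the structures alone? The forecaster reasoned that a substituent on an inner carbon of the diene should leave both ends about equally open. It reasoned that the choice would therefore depend on how the anhydride ring relates to the diene backbone. The forecaster argued that the carbonyl groups would interact with the inner diene carbons in the endo arrangement. It thought that the trifluoromethyl group would make both barriers larger but should leave that endo advantage in place. The forecaster expected that extra attraction in the compact endo arrangement would add to this. The forecaster expected that the endo path would have the lower barrier.

For the energies, the level is ωB97M-V/def2-TZVP//B3LYP-D3(BJ)/def2-SVP in the gas phase and the energies are given in electronic energy, unless something else is named; a barrier is counted from the separated molecules. On the question of the two barriers, the blind forecast that the endo path would have the lower barrier does not hold: the barrier in electronic energy above the separated molecules at ωB97M-V/def2-TZVP//B3LYP-D3(BJ)/def2-SVP in the gas phase on the exo path, 14.4 kcal/mol, and that on the endo path, 13.7 kcal/mol, are about the same. Put as a gap, the barrier in electronic energy above the separated molecules at ωB97M-V/def2-TZVP//B3LYP-D3(BJ)/def2-SVP in the gas phase of the endo path and that of the exo path lie 0.7 kcal/mol apart, which counts as about the same.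

Next, look at the transition states themselves. A word on the quantities: the charges are IAO charges and the bond orders are of Wiberg's kind, in the IAO basis, at B3LYP-D3(BJ)/def2-SVP. On the two new bonds, C1-C8 and C4-C7 are about equally far along at the exo transition state, and C1-C8 and C4-C7 are about equally far along at the endo transition state. As to the place along the way, the transition state is early in both paths. Setting the saddle points side by side, the two paths are about the same in the share of its change in bond order that C4-C7 has made, the share of its change in bond order that C1-C8 has made, the charge on C4, the charge on C1, the charge on C7 and the charge on C8, all at the transition state.

The product side is worth a look as well: in the calculation, the reaction energy in electronic energy between the separate, relaxed molecules of the two sides at ωB97M-V/def2-TZVP//B3LYP-D3(BJ)/def2-SVP in the gas phase on the endo path, -49.6 kcal/mol, is lower than that on the exo path, -48.3 kcal/mol. Since enantiomers are equal in energy, this gap can only come from the conformers computed.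

At the level of the geometries, the barrier in electronic energy above the separated molecules at B3LYP-D3(BJ)/def2-SVP in the gas phase on the exo path, 7.6 kcal/mol, is higher than that on the endo path, 6.4 kcal/mol.

As the answer to your question, the endo path and the exo path lie too close to name a winner.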